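`C[C:7]#[N+:5][O-:6].FC(F)(F)[N:1]=[CH2:4]>>C[C:7]1=[N:5][O:6][CH2:4][N:1]1C(F)(F)F`

`[CH:7]#[N+:5][O-:6].FC(F)(F)[N:1]=[CH2:4]>>FC(F)(F)[N:1]1[CH:7]=[N:5][O:6][CH2:4]1`

Taken from left to right as drawn, each of the two reactions is a 1,3-dipolar cycloaddition of a nitrile oxide to an imine.

The one change between the two structures is the group on C7: a methyl group in the methyl member, a hydrogen atom in the hydrogen member. Two molecules stand on the left-hand side of each reaction. One is the nitrile oxide, a chain of C7, N5 and O6, with a triple bond between C7 and N5, a formal positive charge on N5 and a formal negative charge on O6. The other is the imine, the same molecule in both reactions, with a double bond between N1 and the methylene carbon C4 and a trifluoromethyl group on N1. One molecule stands on the right-hand side of each reaction: a five-membered ring of C7, N5, O6, C4 and N1, with the formal charges gone. Two bonds of this ring are absent from the left-hand side: C7-N1 and O6-C4 are new bonds. C7-N5 drops to a double bond, and N1-C4 drops to a single bond. No bond is broken outright. The changed group stands directly on C7 on both sides, and C7 is an atom whose bonds change: it is bonded to N5 on the left-hand side, and to N5 and N1 in the ring on the right-hand side.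

Right-hand side less left-hand side, taken between the separate, relaxed molecules of the two sides: that is either member's reaction energy; the reaction energies compared are electronic ones, for the gas phase; reactants and products keep the structures optimised at B3LYP-D3(BJ)/def2-SVP, at whichever level their energy is computed; two reaction energies within 1.0 kcal/mol of each other are too close to call; otherwise the more negative one is named as the lower.

Taken at B3LYP-D3(BJ)/def2-SVP, the reaction energy is -40.9 kcal/mol in the methyl member's case and -39.9 kcal/mol in the hydrogen member's; the two differ by 1.0 kcal/mol: too close to call.

At ωB97M-V/def2-TZVP, -45.3 kcal/mol is computed as the reaction energy of the methyl member, -44.0 kcal/mol as that of the hydrogen member: the methyl member is lower in reaction energy by 1.3 kcal/mol.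

Run the hydrogen member's reaction forwards and the methyl member's backwards, on paper: the energy of that exchange is the hydrogen member's reaction energy less the methyl member's.

On going from B3LYP-D3(BJ)/def2-SVP to ωB97M-V/def2-TZVP the reaction energy of the methyl member shifts by -4.4 kcal/mol, the one of the hydrogen member by -4.1 kcal/mol; the difference between the two changes by 0.3 kcal/mol, from +1.0 kcal/mol to +1.3 kcal/mol.

For 81 counted pairs from 67 reactions of the class, one reaction energy shifts by 4.7 kcal/mol and a pair's difference by 0.7 kcal/mol (median sizes); in eight pairs out of ten the difference changes by 1.3 kcal/mol at most; 67 pairs can be ranked at B3LYP-D3(BJ)/def2-SVP, and at ωB97M-V/def2-TZVP the ranking is unchanged in 59, reversed in none and lost, as too close, in 8; the pairs counted for the class include this pair.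

If a pair is a new one of this class, the difference at B3LYP-D3(BJ)/def2-SVP serves as the estimate at ωB97M-V/def2-TZVP, to within 1.3 kcal/mol eight times out of ten; the ranking is kept in 59 of 67 ranked pairs; single reaction energies are shifted at least twice as much, 4.7 kcal/mol against 0.7 kcal/mol in the median; whether either level is right in itself, these counts do not say.

The rule, applied to this pair, misses by 0.3 kcal/mol, within the 1.3 kcal/mol allowed; at B3LYP-D3(BJ)/def2-SVP no lower member can be named, while at ωB97M-V/def2-TZVP the methyl member lies lower.

How often such an estimate holds was counted on some computed cases of the class; for further cases it may hold less often.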